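The forecaster's first thought on seeing the structures was that many bonds would have to change within a single crowded event. What do the drawings themselves say? In `C[CH2:2][NH:5][C:7](=O)[CH3:1]` the nitrogen N5 carries a hydrogen, an ethyl group and an acetyl group. The products are `C[CH3:2]` and `O=[C:7]=[N:5][CH3:1]`. To get there, N5-H5 breaks and C2-H5 forms. C2-N5 breaks and releases the two-carbon fragment. C7-C1 breaks and N5-C1 forms.

The forecaster reasoned that a plain methyl group should be a poor migrating group, since it would have to carry a partly made three-centre bond with no lone pair to support it. It thought the handing of hydrogen from nitrogen to the leaving carbon would be costly as well, because neither atom would gain any conjugative help on the way. The surrounding alkyl groups were expected to offer no electronic assistance. The forecaster concluded that the barrier should be very high. It reasoned further that bond breaking would have to go a long way before the new bonds gained strength, so the transition state should be late. The forming bond from nitrogen to the methyl carbon was expected to be still long there, and the bond from nitrogen to hydrogen was expected to be already stretched.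

What has to be known before anything else? The geometry of the saddle point, bond by bond. Take the migrating methyl group. The optimised structure has an N5-C1 distance of 2.15 Å at the transition state, against an N5-C1 distance of 1.43 Å at the product end of the path. The blind forecast of 2.05 Å for N5-C1 at the transition state came out 0.10 Å too short, which counts as a hit. The bond that this methyl group leaves shows a C7-C1 distance of 1.52 Å at the reactant end of the path and a C7-C1 distance of 1.62 Å at the transition state.

Where does the hydrogen stand? The starting amide has an N5-H5 distance of 1.01 Å at the reactant end of the path, and at the saddle point the calculation finds an N5-H5 distance of 1.37 Å at the transition state. On that distance, the forecast of 1.35 Å for N5-H5 came out 0.02 Å too short, which counts as a hit. On the receiving side there is a C2-H5 distance of 1.18 Å. The ethyl group's link to nitrogen shows a C2-N5 distance of 2.49 Å.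

Which motion carries the system over the top? The saddle point has a single imaginary frequency of 447i cm-1, and N5-H5 makes up 57% of the stretching of the several forming and breaking bonds in the imaginary mode.

Lengths alone do not say how far each bond has changed, and a second measure is needed. Here by bond order is meant the Wiberg bond order in the IAO basis, by charge the IAO charge, at B3LYP-D3(BJ)/def2-SVP. On the hydrogen side, N5-H5 has covered 67% of the way to its product bond order at the transition state, and C2-H5 has covered 66% of the way to its product bond order. For the departing ethyl group, C2-N5 has covered 76% of the way to its product bond order. On the methyl side, C7-C1 has covered 24% of the way to its product bond order, and N5-C1 has covered 19% of the way to its product bond order. As for the sequence, along the path C2-N5 changes before N5-C1, and the path runs in one stage. What does that amount to across the five bonds? On average the several forming and breaking bonds stand at 50% of their change in bond order at the transition state. Regarding the position of the saddle point, the blind forecast that the transition state would be late does not hold: the transition state is central.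

How high is the climb? A convention is needed before any energy: what follows is electronic energy at ωB97M-V/def2-TZVP on geometries from B3LYP-D3(BJ)/def2-SVP in the gas phase wherever nothing else is named, with each barrier counted from the minimum at the reactant end of the path. The products' end of the path gives a reaction energy in electronic energy between the minima at the two ends of the path at ωB97M-V/def2-TZVP//B3LYP-D3(BJ)/def2-SVP in the gas phase that comes to 19.2 kcal/mol. The saddle point itself stands at a barrier in electronic energy above the minimum at the reactant end of the path at ωB97M-V/def2-TZVP//B3LYP-D3(BJ)/def2-SVP in the gas phase that comes to 94.3 kcal/mol. The blind forecast of 96.0 kcal/mol for the barrier in electronic energy above the minimum at the reactant end of the path at ωB97M-V/def2-TZVP//B3LYP-D3(BJ)/def2-SVP in the gas phase came out 1.7 kcal/mol too high, which counts as a hit.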